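One starting material, `C[C:2](C)=[N:9]/[C:4](N)=[CH:8]/C`, and two ways of closing it up. The reacting chain is the same in both: C2 with its two methyl groups, doubly bonded to N9; then C4, which carries the amino group; then C8, doubly bonded to C4 and carrying a methyl group. What differs is which ends are joined.

On path 1 the two termini of the chain meet. C2-C8 forms, and that is the only new bond. C4-C8 drops to a single bond, C2-N9 drops to a single bond, and C4-N9 rises to a double bond. The product `CC1C(N)=NC1(C)C` is a four-membered ring with one nitrogen in it.

On path 2 the chain is stitched crosswise. C4-C2 forms and C8-N9 forms, while C4-C8 drops to a single bond and C2-N9 drops to a single bond. The product `C[CH:8]1[N:9]2[C:2](C)(C)[C:4]12N` is a bicycle of two three-membered rings that share the bond between C4 and N9.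

In both paths the reacting atoms form a ring of four atoms at the transition state. That leaves several questions. How far have the new bonds come at each saddle point? On path 2, do its two new bonds move at one pace? How high is each barrier, and where does each product lie relative to the starting material?

A word on terms comes next: by bond order is meant the Wiberg bond order in the IAO basis, by charge the IAO charge, at B3LYP-D3(BJ)/def2-SVP. For the single new bond of the ring closure, C2-C8 has made 48% of its change in bond order at the transition state of path 1. For the crosswise closure there are two bonds to ask about: C4-C2 has made 74% of its change in bond order at the transition state of path 2, and C8-N9 has made 44% of its change in bond order. As to their sequence, at the transition state of path 2, C4-C2 is further along than C8-N9. On where the saddle points sit along the way, the transition state is central in both paths.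

Now the energies, and the convention for them: the level is ωB97M-V/def2-TZVP//B3LYP-D3(BJ)/def2-SVP in the gas phase and the energies are given in electronic energy, unless something else is named; a barrier is counted from the minimum at the reactant end of the path. In the calculation, going from path 1 to path 2 raises the barrier in electronic energy above the minimum at the reactant end of the path at ωB97M-V/def2-TZVP//B3LYP-D3(BJ)/def2-SVP in the gas phase by 34.8 kcal/mol, from 33.8 kcal/mol to 68.6 kcal/mol. On these numbers, path 1 is favoured over path 2, of the paths computed.

What about the geometry's own level? There the ring closure through the termini shows a barrier on path 1 of 33.4 kcal/mol in electronic energy above the minimum at the reactant end of the path at B3LYP-D3(BJ)/def2-SVP in the gas phase. The crosswise closure comes to a barrier on path 2 of 69.6 kcal/mol in electronic energy above the minimum at the reactant end of the path at B3LYP-D3(BJ)/def2-SVP in the gas phase.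

Next, the products. Between the two ends of each path, the reaction energy in electronic energy between the minima at the two ends of the path at ωB97M-V/def2-TZVP//B3LYP-D3(BJ)/def2-SVP in the gas phase on path 2, 29.0 kcal/mol, is higher than that on path 1, -3.6 kcal/mol.

What else sets the two saddle points apart? C2 takes a new carbon-carbon bond on both paths, to C8 in one case and to C4 in the other, and it is a natural atom to look at. The computed charges say that the charge on C2 at the transition state of path 2, 0.15 e, is more negative than that at the transition state of path 1, 0.22 e. The partner carbon on path 1 carries -0.26 e on C8 at the transition state of path 1. On path 2 the partner of C2 carries 0.18 e on C4 at the transition state of path 2, and the other new bond joins -0.04 e on C8 to -0.43 e on N9.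

Does the charge on C2 go along with the barrier in this pair?

In this pair the lower barrier in electronic energy above the minimum at the reactant end of the path at ωB97M-V/def2-TZVP//B3LYP-D3(BJ)/def2-SVP in the gas phase goes with the more positive charge on C2 at the transition state.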